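Which groups sit on or next to the reacting atoms in `C[C@@H:8]1[CH:7]=[C:4](c2ccccn2)[CH2:5][S:6]1(=O)=O>>C/[CH:8]=[CH:7]/[C:4](c1ccccn1)=[CH2:5].O=[S:6]=O`? The reactant is a five-membered ring of S6, C5, C4, C7 and C8. S6 carries two doubly bonded oxygens and is bonded to two carbons, C5 and C8. C8 bears a methyl group and one hydrogen and is a stereocentre as drawn. C5 is a methylene carbon with two hydrogens. C4 and C7 share the ring's double bond: C7 bears one hydrogen, and C4 bears a pyridine ring, attached through the carbon next to the pyridine nitrogen. Each carbon on sulfur is a neighbour of one double-bond carbon: C5 of C4, and C8 of C7.

What leaves the ring? On the right of the arrow, S6 stands with its two oxygens as sulfur dioxide, bonded to no carbon. C8-S6 breaks and C5-S6 breaks: two bonds break, and no bond forms between atoms that were apart.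

What becomes of the four carbons that remain? They stay a chain, running C8, C7, C4, C5. C8-C7 rises to a double bond, C4-C5 rises to a double bond, and C7-C4 drops to a single bond. The one double bond of the ring has become the two double bonds of a diene. Its C5 end is a bare methylene, its C8 end carries the methyl group, and the pyridine ring stays on C4. The methyl group and C4 stand trans across C8-C7 in the drawn product, and the stereocentre at C8 is gone. No hydrogen moves: C5 keeps two, and C7 and C8 keep one each.

How high is the barrier to this step?

Energies are electronic, at B3LYP-D3(BJ)/def2-SVP; the barrier is counted from the minimum at the reactant end of the path; each number in a solvent rests on single points at the gas-phase geometries and is set against the gas phase; 0.5 kcal/mol or less counts as about the same. The calculation gives this step a barrier of 19.8 kcal/mol in the gas phase. In the conductor-like model acetonitrile raises the barrier by 0.2 kcal/mol and toluene raises it by 0.2 kcal/mol: both count as about the same as in the gas phase. In SMD acetonitrile raises the barrier by 0.3 kcal/mol and toluene raises it by 0.1 kcal/mol: both count as about the same as in the gas phase. For each solvent the two continuum models, the conductor-like one and SMD, give barriers within 0.5 kcal/mol of each other.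

Which atoms of the drawn ring carry the bond changes?

Charges are IAO charges. The labelled atoms are S6, C4, C5, C7 and C8, the ring atoms of the reactant as drawn: C8-S6 breaks, C5-S6 breaks, C8-C7 rises to a double bond, C4-C5 rises to a double bond, and C7-C4 drops to a single bond. Signs aside, the labelled atoms bear 0.61 e less charge at the transition state than at the reactant end of the path. Of every 100 steps computed alike whose labelled atoms bear over 0.10 e less charge, signs aside, at the transition state, acetonitrile in the conductor-like model lowers the barrier in 31, leaves it about the same in 38 and raises it in 31: this step is one of the 38 with about the same barrier; in SMD acetonitrile leaves this step's barrier about the same. With the geometries unchanged, a better level, ωB97M-V/def2-TZVP, gives this step a gas-phase barrier of 33.6 kcal/mol.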